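In `COC(=O)[C@@H]1C[C@@:6]2(C(=O)OC)[CH:4]=[CH:3][C@@H:5]1[O:9][C:2]2=O`, C6 carries an ester group and is joined to the carbonyl carbon C2 and to the alkene carbon C4, while C5 carries the ring oxygen O9 and is joined to the alkene carbon C3 and to the ring carbon that bears another ester group. The step as drawn is `COC(=O)[C@@H]1C[C@@:6]2(C(=O)OC)[CH:4]=[CH:3][C@@H:5]1[O:9][C:2]2=O>>COC(=O)[C@@H]1C[C:6](C(=O)OC)=[CH:4][CH:3]=[CH:5]1.O=[C:2]=[O:9]`. The step drawn here, read from left to right, is a retro-Diels-Alder loss of carbon dioxide from the bicyclic adduct of a 2-pyrone and an alkene. C6-C2 and C5-O9 break, C6-C4 and C3-C5 rise to double bonds, C4-C3 drops to a single bond, and O9-C2 rises to a double bond.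

What should this step cost, and what should it release? The forecaster reasoned that the barrier would come from losing two strong single bonds against a gain of one alkene pi bond and one carbonyl pi bond. It reasoned that the ester group on C6 would ease the passage over the saddle point. The forecaster expected the reaction to run downhill in electronic energy thanks to the conjugated diene and the strong bonds of carbon dioxide.

How high is the saddle point? Unless something else is named, an energy here is an electronic energy at ωB97M-V/def2-TZVP on geometries from B3LYP-D3(BJ)/def2-SVP in the gas phase, and a barrier is counted from the reactant at its lowest located minimum. The calculation finds a barrier in electronic energy above the reactant at its lowest located minimum at ωB97M-V/def2-TZVP//B3LYP-D3(BJ)/def2-SVP in the gas phase that comes to 35.9 kcal/mol. On the height of this climb, the blind forecast of 32.0 kcal/mol for the barrier in electronic energy above the reactant at its lowest located minimum at ωB97M-V/def2-TZVP//B3LYP-D3(BJ)/def2-SVP in the gas phase lies 3.9 kcal/mol under the calculated value.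

What becomes of that number when the vibrations are counted? Zero-point energy is the vibrational energy that a molecule keeps even in its lowest vibrational state. With that term the saddle point stands at a barrier in electronic energy with zero-point energy above the reactant at its lowest located minimum at ωB97M-V/def2-TZVP//B3LYP-D3(BJ)/def2-SVP in the gas phase that comes to 33.4 kcal/mol. Enthalpy gives a barrier in enthalpy above the reactant at its lowest located minimum at ωB97M-V/def2-TZVP//B3LYP-D3(BJ)/def2-SVP in the gas phase that comes to 33.7 kcal/mol. Free energy comes with a barrier in free energy (harmonic, 1 atm) above the reactant at its lowest located minimum at ωB97M-V/def2-TZVP//B3LYP-D3(BJ)/def2-SVP in the gas phase that comes to 33.3 kcal/mol. Treating the low modes separately yields a barrier in free energy (low modes after Grimme, 1 atm) above the reactant at its lowest located minimum at ωB97M-V/def2-TZVP//B3LYP-D3(BJ)/def2-SVP in the gas phase that comes to 33.2 kcal/mol. The other standard state brings a barrier in free energy (harmonic, 1 M) above the reactant at its lowest located minimum at ωB97M-V/def2-TZVP//B3LYP-D3(BJ)/def2-SVP in the gas phase that comes to 33.3 kcal/mol. With the low modes treated separately, that standard state carries a barrier in free energy (low modes after Grimme, 1 M) above the reactant at its lowest located minimum at ωB97M-V/def2-TZVP//B3LYP-D3(BJ)/def2-SVP in the gas phase that comes to 33.2 kcal/mol.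

What does the method do to the same geometries? With the saddle point and the minima on both sides kept as optimised at B3LYP-D3(BJ)/def2-SVP, the barrier in electronic energy above the reactant at its lowest located minimum in the gas phase comes to 28.6 kcal/mol at B3LYP-D3(BJ)/def2-SVP, 29.3 kcal/mol at B3LYP/6-31G(d), 28.4 kcal/mol at B3LYP-D3(BJ)/6-31G(d), 36.2 kcal/mol at M06-2X/def2-TZVP and 35.9 kcal/mol at ωB97M-V/def2-TZVP. Taking the methods one by one, set against B3LYP-D3(BJ)/def2-SVP, B3LYP/6-31G(d)//B3LYP-D3(BJ)/def2-SVP moves the barrier, counted from the reactant at its lowest located minimum, by 0.7 kcal/mol, which counts as about the same, both in electronic energy in the gas phase. Set against B3LYP-D3(BJ)/def2-SVP, B3LYP-D3(BJ)/6-31G(d)//B3LYP-D3(BJ)/def2-SVP moves the barrier, counted from the reactant at its lowest located minimum, by 0.2 kcal/mol, which counts as about the same, both in electronic energy in the gas phase. Set against B3LYP-D3(BJ)/def2-SVP, M06-2X/def2-TZVP//B3LYP-D3(BJ)/def2-SVP raises the barrier, counted from the reactant at its lowest located minimum, by 7.6 kcal/mol, both in electronic energy in the gas phase.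

Where does the step lead? The path ends in a -11.7 kcal/mol reaction energy in electronic energy between the minima at the two ends of the path at ωB97M-V/def2-TZVP//B3LYP-D3(BJ)/def2-SVP in the gas phase. The same two minima give a -16.6 kcal/mol reaction energy in electronic energy between the minima at the two ends of the path at B3LYP-D3(BJ)/def2-SVP in the gas phase. The separate molecules give a -5.7 kcal/mol reaction energy in electronic energy between the separate, relaxed molecules of the two sides at ωB97M-V/def2-TZVP//B3LYP-D3(BJ)/def2-SVP in the gas phase. The blind forecast of -12.0 kcal/mol for the reaction energy in electronic energy between the separate, relaxed molecules of the two sides at ωB97M-V/def2-TZVP//B3LYP-D3(BJ)/def2-SVP in the gas phase lies 6.3 kcal/mol under the calculated value.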